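Look at the labelled reaction and find the new bonds: `FC(F)(F)c1ccc([N:2]=[N+:7]=[N-:5])cc1.C/[CH:3]=[CH:9]\OC(F)(F)F>>C[C@@H:3]1[N:2](c2ccc(C(F)(F)F)cc2)[N:7]=[N:5][C@@H:9]1OC(F)(F)F`. You have to make N2-C3 and N5-C9. Two bonds form, then, and they join the two ends of the azide chain to the two alkene carbons. What else changes in the drawing? C3-C9 drops to a single bond, and N2-N7 drops to a single bond. Now read the product. N2 carries the aryl ring with its trifluoromethyl group, C3 carries the methyl group, and C9 carries the trifluoromethoxy group. N2, N7, N5, C9 and C3 make a ring of five atoms. As drawn, from left to right, this step is a 1,3-dipolar cycloaddition of an azide to an alkene.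

Now ask a plain question of this one step: how high is the barrier? You will meet several correct numbers for a single saddle point. What do you count from? Which level do you use? Those are our two questions, and we take them in order.

Before any number, here is our convention: energies are given in electronic energy at ωB97M-V/def2-TZVP//B3LYP-D3(BJ)/def2-SVP in the gas phase and a barrier is counted from the separated molecules, unless something else is named. The saddle point of this step carries a 22.0 kcal/mol barrier at ωB97M-V/def2-TZVP//B3LYP-D3(BJ)/def2-SVP in the gas phase, in electronic energy, above the separated molecules.

What was our starting point there? The two molecules, apart from each other. But the partners also form a complex, and that minimum is a starting point of its own. Take that complex instead, and the saddle point carries a 27.9 kcal/mol barrier at ωB97M-V/def2-TZVP//B3LYP-D3(BJ)/def2-SVP in the gas phase, in electronic energy, above the complex of the two partners. How far apart do the two starting points lie at the level of the geometry? Counted from the complex of the two partners the barrier in electronic energy at B3LYP-D3(BJ)/def2-SVP in the gas phase is 8.3 kcal/mol higher than counted from the separated molecules. The depth of the complex is no sharp number here: in a double-zeta basis close partners borrow each other's basis functions, and that lowers both the complex and the transition state by a few kcal/mol against the separated molecules.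

Now leave the structures alone and change only the level. What does each one give? One set of structures, the saddle point and the minima on both sides as optimised at B3LYP-D3(BJ)/def2-SVP, gives a barrier in electronic energy above the separated molecules in the gas phase of 15.7 kcal/mol at B3LYP-D3(BJ)/def2-SVP, 19.6 kcal/mol at B3LYP-D3(BJ)/def2-TZVP, 15.9 kcal/mol at PBE0-D3(BJ)/def2-SVP, 20.8 kcal/mol at ωB97X-D/6-311+G(d,p) and 22.0 kcal/mol at ωB97M-V/def2-TZVP.

Next, hold each of these against the level that made the geometry, one at a time. Start with the bigger basis on the same method. Set against B3LYP-D3(BJ)/def2-SVP, B3LYP-D3(BJ)/def2-TZVP//B3LYP-D3(BJ)/def2-SVP raises the barrier, counted from the separated molecules, by 3.9 kcal/mol; both barriers are in electronic energy in the gas phase. What about the second method on the original basis? Set against B3LYP-D3(BJ)/def2-SVP, PBE0-D3(BJ)/def2-SVP//B3LYP-D3(BJ)/def2-SVP moves the barrier, counted from the separated molecules, by 0.2 kcal/mol: the two values count as about the same; both barriers are in electronic energy in the gas phase. And the remaining comparison? Set against B3LYP-D3(BJ)/def2-SVP, ωB97X-D/6-311+G(d,p)//B3LYP-D3(BJ)/def2-SVP raises the barrier, counted from the separated molecules, by 5.1 kcal/mol; both barriers are in electronic energy in the gas phase.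

Where does the step lead, once the ring is closed? The path ends with a -18.3 kcal/mol reaction energy at B3LYP-D3(BJ)/def2-SVP in the gas phase, in electronic energy, between the minima at the two ends of the path. The same path shows a -23.5 kcal/mol reaction energy at ωB97M-V/def2-TZVP//B3LYP-D3(BJ)/def2-SVP in the gas phase, in electronic energy, between the minima at the two ends of the path.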